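The forecaster thought first of the formyl group on seeing this drawing: `CC(=O)OC[C:7]1=[CH:3][CH:2]=[CH:1][C@:5]1(C)[CH:9]=O>>CC(=O)OC[C@@:7]1([CH:9]=O)[CH:3]=[CH:2][CH:1]=[C:5]1C`. As drawn, from left to right, this step is a [1,5]-sigmatropic shift of an acyl group around a cyclopentadiene ring.

Before anything is claimed, what does the drawing itself say? The five-membered ring has C5 as its saturated carbon, carrying a methyl group and the formyl carbon C9, while C7 carries the acetoxymethyl group. C9-C5 breaks and C9-C7 forms. C5-C1 and C3-C2 rise to double bonds, and C7-C3 and C2-C1 drop to single bonds. So C7 ends up saturated, with the acetoxymethyl group and the formyl group both on it, and C5 ends up as a doubly bonded ring carbon bearing the methyl group.

None of that tells what the step costs or what its crest looks like. Three things have to be known: the height of the barrier, the lengths of the two partial bonds at the transition state, and how far along the path that transition state stands.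

The forecaster pictured C9 bridging C5 and C7 at the transition state. It reasoned that a formyl group should migrate well, since its carbonyl carbon is electron-poor and its pi system could interact with the ring pi system in that bridged arrangement. It expected the barrier to lie below what a methyl walk would require. The forecaster judged the step close to thermoneutral, since one tertiary carbon would be traded for another and the methyl group would end up on a ring double bond. A roughly symmetric migration of that kind should have a central transition state, with both partial bonds long and of similar length. The forecaster expected C9-C7 to be slightly the longer of the two, since that bond would have to approach against the acetoxymethyl group.

Each of these claims needs its own test, and the energy comes first. The level is ωB97M-V/def2-TZVP//B3LYP-D3(BJ)/def2-SVP in the gas phase and the energies are given in electronic energy, unless something else is named; a barrier is counted from the minimum at the reactant end of the path. How high is the climb, then? The calculation gives a barrier of 23.1 kcal/mol in electronic energy above the minimum at the reactant end of the path at ωB97M-V/def2-TZVP//B3LYP-D3(BJ)/def2-SVP in the gas phase. The blind forecast of 22.0 kcal/mol for the barrier in electronic energy above the minimum at the reactant end of the path at ωB97M-V/def2-TZVP//B3LYP-D3(BJ)/def2-SVP in the gas phase lies 1.1 kcal/mol under the calculated value and counts as a hit.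

Next come the partial bonds, and a stretched bond can be judged only against its normal self. The bond that has to break opens with C9-C5 at 1.54 Å at the reactant end of the path. How long is it at the crest? The optimised structure has C9-C5 at 1.94 Å at the transition state. The forecast of 2.15 Å for C9-C5 is 0.21 Å longer than the calculated value.

The new bond needs the same two readings. Its finished form is C9-C7 at 1.53 Å at the product end of the path. Back at the crest, the optimised structure has C9-C7 at 1.95 Å at the transition state. The forecast of 2.22 Å for C9-C7 is 0.27 Å longer than the calculated value.

Lengths alone leave the last question open: how far has the bonding itself moved at the crest? That needs a measure of bonding, and of charge as well. Bond orders are Wiberg bond orders in the IAO basis and charges are IAO charges, at B3LYP-D3(BJ)/def2-SVP. The two bonds to the migrating carbon come out with a C9-C5 bond order of 0.40 at the transition state and a C9-C7 bond order of 0.39. C9-C5 has covered 58% of the way to its product bond order, and C9-C7 has covered 41% of the way to its product bond order.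

Does the ring tell the same tale? For the two ring bonds drawn as new double bonds, the calculation has a C5-C1 bond order of 1.33 and a C3-C2 bond order of 1.44. For the two drawn as new single bonds, it has a C7-C3 bond order of 1.32 and a C2-C1 bond order of 1.43.

What of the two ring carbons that trade the formyl group? The starting structure has -0.02 e on C5 at the reactant end of the path and -0.02 e on C7, and the crest has -0.01 e on C5 at the transition state and -0.04 e on C7.

One check remains: does anything lie between the two ends besides this one crest? In the calculation, the path has a single stage. On average the two forming and breaking bonds stand at 49% of their change in bond order at the transition state. The blind forecast that the transition state would be central holds: the transition state is central.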